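Which groups sit on the reacting atoms, and which sit next to them? The reaction as drawn holds the answer: `C[C:7]1=[C:3](C(F)F)[N:5](C)[C:2](=[O:4])[C:6]1=O>>C[C:7](/[C:3](C(F)F)=[N:5]/C)=[C:6]=O.[C-:2]#[O+:4]`.

Start at the nitrogen. N5 carries a methyl group and is also bonded to C2 and C3. C3 bears a difluoromethyl group, whose carbon holds two fluorine atoms and one hydrogen. C7, joined to C3 by the drawn ring double bond, bears a methyl group. C2 carries O4 as a carbonyl oxygen and has no further substituent: its other two bonds go to N5 and C6. C6 is a carbonyl carbon as well, with an unlabelled oxygen, and it is bonded to C2 and C7. The two carbonyl groups are therefore directly joined.

What is the reactant's skeleton? It is a five-membered ring of four carbon atoms and one nitrogen atom, running C7, C3, N5, C2, C6 and back to C7.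

What kind of step starts from this ring?

The step drawn here, read from left to right, is a loss of carbon monoxide from a pyrrole-2,3-dione to an imidoylketene.

Which bonds break? N5-C2 breaks and C2-C6 breaks. Both are bonds of C2, so C2 leaves the ring with O4 as the small product, `[C-]#[O+]`. No bond forms between atoms that were apart in the reactant.

What happens to the bonds that remain? C2-O4 goes from the drawn double bond of the carbonyl group to the drawn triple bond of carbon monoxide. N5-C3 rises to a double bond. C7-C3 drops to a single bond. C6-C7 rises to a double bond, and C6 keeps its oxygen, which gives the ketene end.

Where do the groups end up? The open chain `C/[N:5]=[C:3](/[C:7](C)=[C:6]=O)C(F)F` runs from N5 through C3 and C7 to C6. The methyl group stays on N5, the difluoromethyl group stays on C3, and the other methyl group stays on C7.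

How far have N5-C2 and C2-C6 come at the saddle point between these two ends?

How far a bond has come means the share that it has made of its change in Wiberg bond order between the path's two ends; energies are electronic, at B3LYP-D3(BJ)/def2-SVP, in the gas phase, counted from the minimum at the reactant end of the path. The barrier comes to 50.9 kcal/mol, the reaction energy to +41.9 kcal/mol. The saddle point in numbers: N5-C2 2.13 Å (bond order 0.29) and C2-C6 2.31 Å (bond order 0.22).

At the saddle point the two breaking bonds have come 76% of their way on the mean; its class, 49 steps computed alike, has a median of 75%, with eight of ten from 71% to 78%: this step lies inside that span. These steps split at their median reaction energy, +39.7 kcal/mol: the less uphill half has its saddle points at a median of 73%, the other half at 75%: in this class the bonds have come less far at the saddle points of the less uphill steps; this step is of the more uphill half. Its class beside two others computed alike, in the order of their median reaction energies; each gives that median and the median of how far the bonds have come at the saddle points: a 1,3-dipolar cycloaddition of a nitrile imine to an alkene, 273 steps: -56.0 kcal/mol, 23%; a cycloreversion of a primary ozonide to a carbonyl oxide and a carbonyl compound, 32 steps: -10.1 kcal/mol, 54%; this step's class, 49 steps: +39.7 kcal/mol, 75%. On a next step of this step's class allow for 4 points to either side of the class's median: eight of ten or more of its steps lie within that; less far the less uphill that next step is. B3LYP-D3(BJ)/def2-SVP puts this step's reaction energy too high: on the same geometries ωB97M-V/def2-TZVP gives +33.3 kcal/mol. At ωB97M-V/def2-TZVP the median reaction energy for this step's class would be about +31 kcal/mol in place of +39.7 kcal/mol.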